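`CC[C:6]#[N+:8][N-:9]C.CC[C:2]#[CH:1]`

The nitrile imine carries an ethyl group on C6 and a methyl group on N9, the two end atoms of its chain of C6, N8 and N9. N8, between them, bears no substituent and is drawn with a formal positive charge, N9 with a formal negative charge, and a triple bond joins C6 to N8. The alkyne partner is a terminal one: C1 bears a hydrogen atom, C2 bears an ethyl group, and a triple bond joins the two. The step as drawn is `CC[C:6]#[N+:8][N-:9]C.CC[C:2]#[CH:1]>>CC[c:6]1[n:8][n:9](C)[c:2](CC)[cH:1]1`. As drawn, from left to right, this step is a 1,3-dipolar cycloaddition of a nitrile imine to an alkyne. Two bonds form, C6-C1 and N9-C2: the carbon end of the chain goes to the hydrogen-bearing alkyne carbon, and the methyl-bearing nitrogen goes to the ethyl-bearing one. These two bonds close a ring of five atoms, with C6, N8, N9, C2 and C1 as its members. In the drawn product the ethyl groups stand on C6 and C2, the methyl group on N9 and the hydrogen atom on C1. The formal charges of the reactant are gone from the drawing of the product. C6-N8, N8-N9 and C1-C2 stay in the ring.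

Now to the path itself. Unless the sentence names something else, read every energy as electronic energy at B3LYP-D3(BJ)/def2-SVP in the gas phase and every barrier as measured from the complex of the two partners. The charges are IAO charges and the bond orders are of Wiberg's kind, in the IAO basis. Where on the path does the transition state lie? The transition state is reached at 19% of the stretch of the path in which the bonds change. How far have the forming bonds changed there, counted by bond order? At the transition state the two forming bonds stand, on average, at 15% of their change in bond order; under 40% counts as early and over 60% as late, so it is early; the per cent of the stretch measures something else, the place on the way. The atoms to look at are C6 and C1 on one side and N9 and C2 on the other. The point at 19% of the stretch of the path in which the bonds change has an electronic energy at B3LYP-D3(BJ)/def2-SVP in the gas phase of 11.6 kcal/mol above the complex of the two partners, with 2.33 Å for C6-C1 (bond order 0.21), 2.50 Å for N9-C2 (0.16). How high is the barrier? The calculation gives a barrier of 11.6 kcal/mol at B3LYP-D3(BJ)/def2-SVP in the gas phase, in electronic energy, above the complex of the two partners. Beside it stands a barrier of 13.2 kcal/mol at ωB97M-V/def2-TZVP//B3LYP-D3(BJ)/def2-SVP in the gas phase, in electronic energy, above the complex of the two partners. Along the path the bonds change in one stage. Then C6, C1, N9 and C2 are again the atoms to watch. The point at 75% of the stretch of the path in which the bonds change has an electronic energy at B3LYP-D3(BJ)/def2-SVP in the gas phase of 46.9 kcal/mol below the complex of the two partners, with 1.54 Å for C6-C1 (bond order 1.09), 1.84 Å for N9-C2 (0.87). At 75% of that stretch the path is not yet at its end: the energy there lies 56.9 kcal/mol above the minimum at the product end of the path. The step as a whole has a reaction energy of -103.8 kcal/mol at B3LYP-D3(BJ)/def2-SVP in the gas phase, in electronic energy, between the minima at the two ends of the path.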